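`O=c1o[c:9](-c2ccccc2)[cH:3][cH:5][cH:7]1.OC[C:4]#[CH:6]>>O=C1O[C@:9]2(c3ccccc3)[CH:3]=[CH:5][C@H:7]1[CH:6]=[C:4]2CO`

`O=c1o[c:9](-c2ccccc2)[cH:3][cH:5][cH:7]1.[CH:6]#[CH:4]>>O=C1O[C@@:9]2(c3ccccc3)[CH:3]=[CH:5][C@@H:7]1[CH:6]=[CH:4]2`

Each of the two reactions drawn here, read from left to right, is a Diels-Alder reaction of a 2-pyrone with an alkyne.

One group is all that changes between the two drawings: the hydroxymethyl member has a hydroxymethyl group on C4 of the alkyne, and the hydrogen member has a hydrogen there. The shared partner is a pyrone, a ring of five carbons and one oxygen, with a ring carbonyl on one side of that oxygen and C9, bearing a phenyl group, on the other. C9, C3, C5 and C7 run round the ring as the diene, with double bonds drawn at C3-C9 and C7-C5. The alkyne is propargyl alcohol in the hydroxymethyl member and acetylene in the hydrogen member; its triple bond is C6-C4, and C6 carries a hydrogen in both.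

Two bonds form in each reaction: C7-C6 and C9-C4. No sigma bond breaks. In the pyrone ring, C3-C9 and C7-C5 drop to single bonds and C5-C3 rises to a double bond, while C6-C4 drops to a double bond. The changed group stands directly on C4, an atom that gains a bond, and the partner across that new bond is C9.

Each product is a bridged bicyclic lactone. C9 and C7 are the bridgeheads, linked by three two-atom bridges: the ring oxygen with the carbonyl carbon, C3 with C5, and C4 with C6.

Gaps of 1.0 kcal/mol or less are left uncalled; the kind of energy and the medium stay the same throughout: electronic energy, in the gas phase; one set of geometries, from B3LYP-D3(BJ)/def2-SVP, serves both levels; for either member a barrier is the height above the separated molecules.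

The hydroxymethyl member's barrier stands at 17.9 kcal/mol and the hydrogen member's at 19.8 kcal/mol at B3LYP-D3(BJ)/def2-SVP; between the two lies a gap of 1.9 kcal/mol, the hydroxymethyl member being the lower.

At ωB97M-V/def2-TZVP one finds a barrier of 22.0 kcal/mol for the hydroxymethyl member and of 22.8 kcal/mol for the hydrogen member; at 0.8 kcal/mol apart the two are too close to call.

The change from B3LYP-D3(BJ)/def2-SVP to ωB97M-V/def2-TZVP moves the hydroxymethyl member's barrier by +4.1 kcal/mol and the hydrogen member's by +3.0 kcal/mol; the gap, the hydrogen member's barrier less the hydroxymethyl member's, goes from +1.9 kcal/mol to +0.8 kcal/mol: a move of 1.1 kcal/mol.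

Across 533 counted pairs of 315 reactions in this class, the sizes of the moves have these medians: 4.6 kcal/mol for a barrier, 0.6 kcal/mol for a gap; for eight of ten gaps the move is 1.4 kcal/mol or less; 344 of the pairs have a gap that is called at B3LYP-D3(BJ)/def2-SVP: at ωB97M-V/def2-TZVP the order is kept in 251 of these, turned round in 14 and too close to call in 79; this pair is among those counted.

Turning to a further pair of the class, take the gap at B3LYP-D3(BJ)/def2-SVP as the estimate of the gap at ωB97M-V/def2-TZVP, usually to within 1.4 kcal/mol; a single barrier is another matter: its median move, 4.6 kcal/mol, is at least twice the gap's, 0.6 kcal/mol; these numbers are on the change of level alone, not on how true either level is.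

Worked on this pair: a move of 1.1 kcal/mol, within the 1.4 kcal/mol that eight of ten keep; the hydroxymethyl member has the lower barrier at B3LYP-D3(BJ)/def2-SVP; at ωB97M-V/def2-TZVP the two are too close to call.

How often such an estimate holds was counted on some computed cases of the class; for further cases it may hold less often.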